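Here is the structure: `O=C(Nc1c(cccc1)Cl)[CH2:6][N:3]1[CH2:4][CH2:2][N:1]([CH2:5][CH2:8]1)[C:7]([C@H]1COc2c(cccc2)O1)=[O:9]`. Begin at the end with the benzene ring, which carries a chlorine on the carbon beside the one holding the amide nitrogen. Walk along from that nitrogen to its carbonyl carbon, then on to the methylene carbon C6. C6 is bonded to N3, and there you step onto the moving part, the saturated ring C4-C2-N1-C5-C8-N3, with N1 and N3 facing each other across it. No bond forms or breaks: this is a piperazine ring leaving its chair. Look at what sits on that ring: C4, C2, C5 and C8 carry only hydrogens, and both substituents stand on the nitrogens. N3 holds the methylene arm through C6, while N1 holds the carbonyl carbon C7, with its oxygen O9, and C7 leads on to the stereocentre of a benzodioxane unit. The source of structures and energies is a neural network potential, OrbMol v2. Now, what does the drawing leave open? Which way does C6 point in the starting chair? The chair is the one in which C6 on N3 is equatorial. And where does the path end? The two minima are a chair and a boat-like form. What becomes of the nitrogen N3 along the way? At the top of the barrier the sum of the three bond angles at N3 comes to 333°; it is about 335° in the chair and about 340° in the boat-like form. How deep is the fold of the ring? The total pucker of the ring reads 0.63 Å at the top of the barrier, against 0.57 Å in the chair and 0.74 Å in the boat-like form. And how does the carbonyl group sit on N1? At the top of the barrier the tilt about N1-C7, counted from flat, comes to about 0°. The potential approximates ωB97M-V in def2-TZVPD. What, then, does this motion cost you? Gas-phase electronic energy is meant, measured from the starting minimum. The path from the chair passes a saddle point 7.2 kcal/mol above the start. The path was followed from one initial conformer. Counted from the start, the final form is 5.3 kcal/mol higher. The boat-like form sits behind a barrier of 1.9 kcal/mol for the way back. This is the first leg of a ring inversion; the way on to the other chair was not computed.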